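Question: how does `[H]/[N:8]=[C:5](\C)[C:3]1(N)C[C:9]1=C` turn into `C=C1CC(N)=C(C)N1`, in what sequence do the ring bond and the new bond to nitrogen change, and how high is the barrier?

Start from the structures as drawn. The reactant holds a three-membered carbon ring. One ring atom, C3, carries an amino group and the imine carbon C5; C5 in turn bears a methyl group and is doubly bonded to N8, which carries a hydrogen. A second ring atom, C9, bears an exocyclic methylene group, and the third ring atom is a plain methylene unit. In the product, N8 is bonded to C9, and the ring has five members and keeps its exocyclic methylene group at C9. With labels the step is `[H]/[N:8]=[C:5](\C)[C:3]1(N)C[C:9]1=C>>C=[C:9]1C[C:3](N)=[C:5](C)[NH:8]1`. The bond C3-C9 breaks and the bond N8-C9 forms. Between them, C3-C5 rises to a double bond and N8-C5 drops to a single bond. The reacting atoms N8, C5, C3 and C9 form a ring of four atoms at the transition state.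

What would one expect from these structures alone? The forecaster reasoned that the amino lone pair and the imine double bond would stabilise whatever character develops at C3 as the ring bond stretches. It thought that the same delocalisation would make N8 able to attack C9. The forecaster mistakenly argued that the fragment around C9 would be allylic and therefore well stabilised (breaking C3-C9 in fact leaves a vinylic centre at C9, with no allylic stabilisation), and it reasoned that opening the small ring would release energy. The forecaster concluded that the barrier should lie well under that of an unsubstituted hydrocarbon analogue. As to the motion, it pictured the ring bond stretching and largely breaking first, and it expected N8 to swing toward C9 only afterward. The forecaster inferred that the transition state would lie midway between the two ends, and it expected a path in two stages through a single saddle point.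

Now follow the computed path. Two conventions apply throughout: the level is B3LYP-D3(BJ)/def2-SVP in the gas phase and the energies are given in electronic energy, unless something else is named; a barrier is counted from the minimum at the reactant end of the path. In addition, charges are IAO charges and bond orders are Wiberg bond orders in the IAO basis.

Look at the start of the stretch, at the distance from nitrogen to C9 and at the ring bond: at 1% of the stretch of the path in which the bonds change the electronic energy at B3LYP-D3(BJ)/def2-SVP in the gas phase is 18.7 kcal/mol above the minimum at the reactant end of the path, with N8-C9 at 2.72 Å (bond order 0.04), C3-C9 at 1.53 Å (0.86).

Where is the top? In the calculation, the transition state lies at 52% of the stretch of the path in which the bonds change. Its height is a barrier in electronic energy above the minimum at the reactant end of the path at B3LYP-D3(BJ)/def2-SVP in the gas phase that comes to 59.5 kcal/mol. A single-point energy on the same geometry yields a barrier in electronic energy above the minimum at the reactant end of the path at ωB97M-V/def2-TZVP//B3LYP-D3(BJ)/def2-SVP in the gas phase that comes to 60.6 kcal/mol. Concerning the height, the blind forecast of 28.0 kcal/mol for the barrier in electronic energy above the minimum at the reactant end of the path at B3LYP-D3(BJ)/def2-SVP in the gas phase came out 31.5 kcal/mol too low.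

How do the two bonds stand at the top? There, C3-C9 is further along than N8-C9 at the transition state. The midpoints of the two changes can be located as well: C3-C9 reaches half of its change at 27% of the stretch of the path in which the bonds change, and N8-C9 reaches half of its change at 59% of that stretch. On the sequence, the blind forecast that C3-C9 would change before N8-C9 along the path holds: along the path C3-C9 changes before N8-C9. The forecast that the transition state would be central holds: judged by how far the bond changes have come, the transition state is central.

Beyond the top, the same two distances are the thing to watch on the product side: at 75% of the stretch of the path in which the bonds change the electronic energy at B3LYP-D3(BJ)/def2-SVP in the gas phase is 28.1 kcal/mol above the minimum at the reactant end of the path, with N8-C9 at 1.52 Å (bond order 0.93), C3-C9 at 2.08 Å (0.05).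

What remains is the shape of the path as a whole: the blind forecast that the path would run in two stages does not hold: along the path the bonds change in one stage.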